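`C[CH:5]1[O:3]N[C:13](=O)[CH:9]1C>>C/[CH:5]=[CH:9]/C.O=[C:13]1N[O:3]1` and `N#C[c:7]1[n:1][cH:10][cH:8][nH:11]1>>[H]/[N:11]=[CH:8]\[CH:10]=[N+:1]=[C:7]=C=[N-]`: these are the first reaction and the second reaction, each as drawn. Do two barriers keep their order and their distance from each other on the way from electronic energy to free energy?

Before any energy is asked for, it has to be known what each molecule is. The reactant of the first reaction, `C[CH:5]1[O:3]N[C:13](=O)[CH:9]1C`, is a saturated ring of five atoms. Going round it one meets C5, then O3, then an unlabelled nitrogen that carries a hydrogen, then the carbonyl carbon C13, then C9, which is joined back to C5. C5 and C9 each bear a methyl group and a hydrogen. The ring thus holds an oxygen-nitrogen bond, with the carbonyl group on the other side of the nitrogen.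

Which bonds have to go for the products to appear? C5-O3 breaks and C9-C13 breaks. These two cuts free the pair C5 and C9 from the three remaining ring atoms. C5-C9 rises to a double bond. The hydrocarbon that leaves is `C/[CH:5]=[CH:9]/C`, an alkene drawn with its two methyl groups on opposite sides of the double bond. What becomes of the other fragment? O3, the nitrogen and C13 still hang in a row, and C13-O3 forms. That closes a ring of three atoms, `O=[C:13]1N[O:3]1`, in which C13 keeps its carbonyl oxygen and the nitrogen keeps its hydrogen. At the transition state the reacting atoms C5, O3, C13 and C9 form a ring of four atoms.

Now the second reaction. Its reactant, `N#C[c:7]1[n:1][cH:10][cH:8][nH:11]1`, is again a ring of five atoms, this time unsaturated and with two nitrogens. The sequence is C7, N1, C10, C8, N11 and back to C7. C7 bears a cyano group, N11 bears a hydrogen, and C8 and C10 bear one hydrogen each. Which bond goes here? C7-N11 breaks, and the ring is open. The product, `[H]/[N:11]=[CH:8]\[CH:10]=[N+:1]=[C:7]=C=[N-]`, is a single chain. Read from one end, N11 still carries its hydrogen and is drawn with a double bond to C8. C8 has a single bond to C10, and C10 a double bond to N1. From N1 a run of double bonds passes through C7 and the former cyano carbon to the terminal nitrogen. N1 is drawn with a formal positive charge and the terminal nitrogen with a formal negative one, where the reactant is drawn with no formal charge at all.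

What do the drawings share? Each reaction starts from one ring of five atoms that contains nitrogen, and each opens that ring. Where do they part? One ring is saturated and holds an oxygen, the other is unsaturated and holds none. One reaction ends with an alkene and a new ring of three atoms, the other with an open chain that bears formal charges. How do the two stand in the count of molecules and in the part that hydrogen plays? By that count, the first reaction turns one molecule into two, the second reaction one into one; in neither is a hydrogen among the atoms whose bonds form or break.

What has to be fixed before a barrier can be stated? All barriers here stand at ωB97M-V/def2-TZVP on geometries from B3LYP-D3(BJ)/def2-SVP in the gas phase; each barrier is counted from the minimum at the reactant end of the path. Zero-point and thermal terms come from the frequencies at B3LYP-D3(BJ)/def2-SVP, at 298.15 K. From electronic energy to free energy, the first reaction's barrier in kcal/mol reads 84.1, 80.6 (zero-point energy added), 80.9 (enthalpy), 80.3 (free energy, harmonic, 1 atm), 80.3 (free energy, low modes after Grimme, 1 M). The second reaction's barrier in kcal/mol: electronic energy 84.2; with zero-point energy 80.5; enthalpy 80.8; free energy (harmonic, 1 atm) 80.0; free energy (low modes after Grimme, 1 M) 80.0.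

What does the zero-point energy do to each barrier? For this term the calculation finds that adding zero-point energy moves the first reaction's barrier by -3.5 kcal/mol and the second's by -3.7 kcal/mol: about the same step in both. And the step that brings in the free energy? There, going from enthalpy to free energy (harmonic, 1 atm) moves the first reaction's barrier by -0.6 kcal/mol and the second's by -0.8 kcal/mol: about the same step in both.

Is either zero-point step unusual among reactions of its own kind? Set against its fellows, the first reaction's zero-point step, -3.5 kcal/mol, lies between the first and the last tenth of the 1,588 computed reactions in which one molecule ends as more: median -4.2 kcal/mol, first and last tenth -6.1 kcal/mol and -2.3 kcal/mol. Among the 5,363 computed reactions in which one molecule stays one the zero-point step has a median of -2.2 kcal/mol and its first and last tenth at -3.9 kcal/mol and -0.9 kcal/mol: the second reaction's, -3.7 kcal/mol, lies between these two tenths.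

Does the change of standard state touch either number? A move of the standard state from 1 atm to 1 M changes neither free-energy barrier: one species goes in and one saddle point comes out in each reaction.

That leaves the opening question. Computed side by side, the first reaction's barrier less the second's is -0.1 kcal/mol in electronic energy and +0.3 kcal/mol in free energy (low modes after Grimme, 1 M): the gap moves by less than 1.0 kcal/mol. What do other pairs of this sort show? On that count, this pair's two zero-point steps are about the same; in 66 of 100 pairs of this kind the zero-point step is the lower for the reaction whose molecule ends as more.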